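How high is the barrier for this step, and how much does the number differ from one level of theory to another?

Let us start with the structures: `C1CC1[N+:8](=[CH2:6])[O-:7].C[C:9](C)=[CH:4][N+](=O)[O-]>>C[C:9]1(C)[CH2:6][N:8](C2CC2)[O:7][C@H:4]1[N+](=O)[O-]`. In the first molecule, N8 carries a three-membered carbon ring and a positive formal charge, the methylene end C6 is double-bonded to N8, and O7 sits on N8 with a negative formal charge. In the second molecule, C9 carries two methyl groups, and C4, at the other end of the double bond, carries the nitro group and one hydrogen. The step drawn here, read from left to right, is a 1,3-dipolar cycloaddition of a nitrone to an alkene. C6-C9 and O7-C4 are the two new bonds, while C6-N8 and C9-C4 each drop to a single bond. At the saddle point the reacting atoms form a ring of five atoms, and the shape is exo.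

The saddle point and the minima on both sides were optimised at B3LYP-D3(BJ)/def2-SVP, and every other level here is a single point on those geometries. Two questions are open. What barrier does each level give? And how far does each number stand from the value at the geometry's own level?

The setting, unless another is named: electronic energy, B3LYP-D3(BJ)/def2-SVP, the gas phase, with a barrier measured from the separated molecules. The value to hold the others against is a 6.8 kcal/mol barrier at B3LYP-D3(BJ)/def2-SVP in the gas phase, in electronic energy, above the separated molecules. Taking the levels one functional after another, the opening single point brings a 6.8 kcal/mol barrier at B3LYP-D3(BJ)/6-31G(d)//B3LYP-D3(BJ)/def2-SVP in the gas phase, in electronic energy, above the separated molecules. Then comes an 8.9 kcal/mol barrier at M06-2X/6-31G(d)//B3LYP-D3(BJ)/def2-SVP in the gas phase, in electronic energy, above the separated molecules. The following pair of levels opens with an 8.6 kcal/mol barrier at ωB97X-D/def2-SVP//B3LYP-D3(BJ)/def2-SVP in the gas phase, in electronic energy, above the separated molecules. Its second member carries a 14.0 kcal/mol barrier at ωB97X-D/def2-TZVP//B3LYP-D3(BJ)/def2-SVP in the gas phase, in electronic energy, above the separated molecules. The final level brings a 13.3 kcal/mol barrier at ωB97M-V/def2-TZVP//B3LYP-D3(BJ)/def2-SVP in the gas phase, in electronic energy, above the separated molecules.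

Now the reaction energies, with the levels taken in that order. The geometry's own level gives a -33.7 kcal/mol reaction energy at B3LYP-D3(BJ)/def2-SVP in the gas phase, in electronic energy, between the separate, relaxed molecules of the two sides. Then comes a -34.4 kcal/mol reaction energy at B3LYP-D3(BJ)/6-31G(d)//B3LYP-D3(BJ)/def2-SVP in the gas phase, in electronic energy, between the separate, relaxed molecules of the two sides, followed by a -43.5 kcal/mol reaction energy at M06-2X/6-31G(d)//B3LYP-D3(BJ)/def2-SVP in the gas phase, in electronic energy, between the separate, relaxed molecules of the two sides. The pair of levels after those brings a -41.1 kcal/mol reaction energy at ωB97X-D/def2-SVP//B3LYP-D3(BJ)/def2-SVP in the gas phase, in electronic energy, between the separate, relaxed molecules of the two sides and a -34.4 kcal/mol reaction energy at ωB97X-D/def2-TZVP//B3LYP-D3(BJ)/def2-SVP in the gas phase, in electronic energy, between the separate, relaxed molecules of the two sides. The final level brings a -38.7 kcal/mol reaction energy at ωB97M-V/def2-TZVP//B3LYP-D3(BJ)/def2-SVP in the gas phase, in electronic energy, between the separate, relaxed molecules of the two sides.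

That leaves the second question, level by level, for the barrier alone. Beginning with the opening single point, from B3LYP-D3(BJ)/def2-SVP to B3LYP-D3(BJ)/6-31G(d)//B3LYP-D3(BJ)/def2-SVP the barrier, counted from the separated molecules, moves by 0.0 kcal/mol: the two values count as about the same; both barriers are in electronic energy in the gas phase. Turning to the next level, from B3LYP-D3(BJ)/def2-SVP to M06-2X/6-31G(d)//B3LYP-D3(BJ)/def2-SVP the barrier, counted from the separated molecules, rises by 2.1 kcal/mol; both barriers are in electronic energy in the gas phase. For the pair that comes after it, from B3LYP-D3(BJ)/def2-SVP to ωB97X-D/def2-SVP//B3LYP-D3(BJ)/def2-SVP the barrier, counted from the separated molecules, rises by 1.8 kcal/mol; both barriers are in electronic energy in the gas phase. Its second member stands like this: from B3LYP-D3(BJ)/def2-SVP to ωB97X-D/def2-TZVP//B3LYP-D3(BJ)/def2-SVP the barrier, counted from the separated molecules, rises by 7.2 kcal/mol; both barriers are in electronic energy in the gas phase. And for the final level, from B3LYP-D3(BJ)/def2-SVP to ωB97M-V/def2-TZVP//B3LYP-D3(BJ)/def2-SVP the barrier, counted from the separated molecules, rises by 6.5 kcal/mol; both barriers are in electronic energy in the gas phase.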